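I start from the bonds that have to be made and broken in `CO[CH2:2][C:9][N:1](C)C>>CO/[CH:2]=[CH:9]\[N:1](C)C`. H2-C9 forms. H2-C2 breaks. C2-C9 rises to a double bond. On the left, C9 carries two bonds, one to C2 and one to N1. C2 holds the methoxy group and two hydrogens, and H2 is one of them. On the right, C2 keeps the methoxy group and one hydrogen. C9 keeps N1 with its two methyl groups and now holds H2. The step drawn here, read from left to right, is a 1,2-shift of hydrogen in a singlet carbene.

The structures give me the atoms and give me no height. So I put down my questions. How high is the saddle point between these two ends? What is the reaction energy of the step? By how much do those numbers differ from one level of theory to another?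

Here the level is B3LYP-D3(BJ)/def2-SVP in the gas phase, energies are told in electronic energy and a barrier is measured from the reactant at its lowest located minimum, save where something else is named. The saddle point and the minima on both sides were optimised at that level, and every other level I use is a single point on those geometries.

I begin with the geometry's own level. The calculation gives a 23.0 kcal/mol barrier at B3LYP-D3(BJ)/def2-SVP in the gas phase, in electronic energy, above the reactant at its lowest located minimum. For the whole step I write down a -32.5 kcal/mol reaction energy at B3LYP-D3(BJ)/def2-SVP in the gas phase, in electronic energy, between the reactant and the product, each at its lowest located minimum. These two numbers are my reference.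

Next I keep the functional and change the basis set. This single point gives a 26.1 kcal/mol barrier at B3LYP-D3(BJ)/6-31G(d)//B3LYP-D3(BJ)/def2-SVP in the gas phase, in electronic energy, above the reactant at its lowest located minimum. For the two ends of the step I get a -31.1 kcal/mol reaction energy at B3LYP-D3(BJ)/6-31G(d)//B3LYP-D3(BJ)/def2-SVP in the gas phase, in electronic energy, between the reactant and the product, each at its lowest located minimum. What is the shift against my reference? From B3LYP-D3(BJ)/def2-SVP to B3LYP-D3(BJ)/6-31G(d)//B3LYP-D3(BJ)/def2-SVP the barrier, counted from the reactant at its lowest located minimum, rises by 3.1 kcal/mol; both barriers are in electronic energy in the gas phase.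

Now I change the functional and the basis set in one move. On the same geometries I find a 24.7 kcal/mol barrier at M06-2X/def2-TZVP//B3LYP-D3(BJ)/def2-SVP in the gas phase, in electronic energy, above the reactant at its lowest located minimum. The two ends of the step stand at a -30.8 kcal/mol reaction energy at M06-2X/def2-TZVP//B3LYP-D3(BJ)/def2-SVP in the gas phase, in electronic energy, between the reactant and the product, each at its lowest located minimum. I take the shift again. From B3LYP-D3(BJ)/def2-SVP to M06-2X/def2-TZVP//B3LYP-D3(BJ)/def2-SVP the barrier, counted from the reactant at its lowest located minimum, rises by 1.7 kcal/mol; both barriers are in electronic energy in the gas phase.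

One level remains, with another functional on that same basis set. Its single point gives a 24.5 kcal/mol barrier at ωB97X-D/def2-TZVP//B3LYP-D3(BJ)/def2-SVP in the gas phase, in electronic energy, above the reactant at its lowest located minimum. For the whole step I note a -30.5 kcal/mol reaction energy at ωB97X-D/def2-TZVP//B3LYP-D3(BJ)/def2-SVP in the gas phase, in electronic energy, between the reactant and the product, each at its lowest located minimum. I close with the last shift. From B3LYP-D3(BJ)/def2-SVP to ωB97X-D/def2-TZVP//B3LYP-D3(BJ)/def2-SVP the barrier, counted from the reactant at its lowest located minimum, rises by 1.5 kcal/mol; both barriers are in electronic energy in the gas phase.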